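`CC[S+:2]([CH2:9][CH3:7])[CH-:8]c1cccc([N+](=O)[O-])c1`

H7-C8 has to be made, and H7-C7 and C9-S2 have to be broken, all in this reaction: `CC[S+:2]([CH2:9][CH3:7])[CH-:8]c1cccc([N+](=O)[O-])c1>>[CH2:7]=[CH2:9].CC[S:2][CH2:8]c1cccc([N+](=O)[O-])c1`. The step drawn here, read from left to right, is an alpha',beta elimination of a free sulfonium ylide over five centres, the ylide carbon taking the beta hydrogen, giving an alkene and a sulfide. The reactant, `CC[S+:2]([CH-:8]c1cccc([N+](=O)[O-])c1)[CH2:9][CH3:7]`, is neutral overall, with a formal plus charge on the sulfur S2 and a formal minus charge on the ylide carbon C8, and these two atoms are bonded to each other. S2 carries three carbons: C8, the methylene carbon C9 of the ethyl group that reacts, and the methylene carbon of a second ethyl group. C8 bears one hydrogen and an aryl ring, a benzene ring with a nitro group meta to C8. The reacting ethyl group runs S2, C9, C7, and its end carbon C7 is a methyl carbon with H7 among its three hydrogens. Two products come out of the step. One is ethene, `[CH2:7]=[CH2:9]`, where C7-C9 rises to a double bond and C7 and C9 are both methylene ends. The other is the neutral sulfide `CC[S:2][CH2:8]c1cccc([N+](=O)[O-])c1`: S2 has lost its formal charge and now holds two carbons, C8 and the second ethyl group, while C8 has lost its formal minus charge and is a benzylic methylene carbon, with the former H7 as its new hydrogen. On geometries from B3LYP-D3(BJ)/def2-SVP throughout: electronic energies in the gas phase, with barriers from the reactant at its lowest located minimum. From B3LYP-D3(BJ)/def2-SVP to B3LYP-D3(BJ)/def2-TZVP this step's barrier goes from 14.4 kcal/mol to 17.7 kcal/mol: by +3.3 kcal/mol. Computed alike, 62 steps of its class show a median move of +3.5 kcal/mol; between +3.1 kcal/mol and +4.0 kcal/mol fall eight of ten moves: this step lies inside that span. The barrier at B3LYP-D3(BJ)/def2-SVP with the class's median added came within 0.5 kcal/mol of the barrier at B3LYP-D3(BJ)/def2-TZVP in eight of ten or more of these steps: allow for as much on a next step of the class. By themselves this step's two barriers differ by 3.3 kcal/mol; the sum with the median, 17.9 kcal/mol, is 0.2 kcal/mol off, within the allowance. This step is not among the 62 steps counted.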